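How far does one ring bond stretch at the top of this step, and how high is that top?

I start with the drawing: `O=C(C(F)F)[N:1]1[CH:6]=[CH:7][CH2:3]1>>O=C(C(F)F)/[N:1]=[CH:6]/[CH:7]=[CH2:3]`. As drawn, from left to right, this step is a ring opening of N-acyl-2-azetines to N-acyl-1-azadienes.

I read the left side. The reactant holds a four-membered ring of one nitrogen and three carbons. N1 carries the acyl group, a carbonyl with a difluoromethyl group on it. C6 is bonded to N1 and joined to C7 by the ring's double bond. C3 is the methylene carbon, and it closes the ring back onto N1.

Now the right side. The ring is gone, and a chain runs from N1 through C6 and C7 to C3. I count the changes. N1-C3 breaks, and it is the one bond that does. N1-C6 rises to a double bond. C7-C3 rises to a double bond. C6-C7 drops to a single bond. The acyl group stays on N1 on both sides.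

That gives me my questions. How long is N1-C3 at the saddle point? How far has each of the four bonds moved there? Which end of the breaking bond takes up electrons? I take them in that order.

Length comes first. At the start I find an N1-C3 distance of 1.48 Å at the reactant end of the path. The saddle point shows an N1-C3 distance of 2.05 Å at the transition state.

Now the bonds. I fix my terms: by bond order is meant the Wiberg bond order in the IAO basis, by charge the IAO charge, at B3LYP-D3(BJ)/def2-SVP. The saddle point carries a bond order of 0.55 for N1-C3 at the transition state. N1-C3 has made 48% of its change in bond order. The same structure has a bond order of 1.37 for N1-C6, a bond order of 1.32 for C7-C3 and a bond order of 1.52 for C6-C7.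

Next, the two ends of the breaking bond. N1 starts with a charge of -0.15 e on N1 at the reactant end of the path, and the saddle point has a charge of -0.25 e on N1 at the transition state. At the other end, C3 starts with a charge of -0.12 e on C3 at the reactant end of the path, and the saddle point has a charge of -0.09 e on C3 at the transition state.

Where does this structure lie between the two ends? The transition state is central. Does the path pause anywhere on the way? The path has a single stage.

Now the height. What follows is electronic energy at ωB97M-V/def2-TZVP on geometries from B3LYP-D3(BJ)/def2-SVP in the gas phase, with each barrier counted from the minimum at the reactant end of the path, wherever nothing else is named. The calculation gives a barrier that comes to 37.7 kcal/mol above the minimum at the reactant end of the path, in electronic energy at ωB97M-V/def2-TZVP//B3LYP-D3(BJ)/def2-SVP in the gas phase.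

And where does the step end? It ends with a reaction energy of -7.0 kcal/mol between the minima at the two ends of the path, in electronic energy at ωB97M-V/def2-TZVP//B3LYP-D3(BJ)/def2-SVP in the gas phase.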